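`[F:7][C:9][F:2].COc1ccc(C(C)(C)[C:1]#[CH:5])cc1`

The bonds to be made are C9-C5 and C9-C1, and the bond to be reduced in order is C5-C1, in the reaction as drawn: `[F:7][C:9][F:2].COc1ccc(C(C)(C)[C:1]#[CH:5])cc1>>COc1ccc(C(C)(C)[C:1]2=[CH:5][C@:9]2([F:7])[F:2])cc1`. As drawn, from left to right, this step is an addition of a singlet carbene to an alkyne (a cyclopropene forms). The carbene is a single carbon, C9, that bears the two fluorine atoms F7 and F2 and no further substituent. As drawn, C9 has two bonds and no formal charge. The second molecule is a terminal alkyne. Its triple bond joins C5, which bears one hydrogen, to C1, which bears no hydrogen and is attached to a quaternary carbon. That quaternary carbon carries two methyl groups and a benzene ring, and the ring has a methoxy group para to the point of attachment. The two reacting alkyne carbons therefore differ in what they bear: a hydrogen on C5, and the quaternary carbon with its groups on C1. C9 is the one atom of the carbene that takes up new bonds, and it takes up one to each alkyne carbon. C9-C5 forms at the hydrogen-bearing end, and C9-C1 forms at the substituted end. The triple bond C5-C1 drops to a double bond. The methyl groups, the benzene ring and the methoxy group stand unchanged on both sides of the arrow. The product has a new three-membered ring of C1, C5 and C9: C9 now has four single bonds, to F7, F2, C1 and C5, while C5 keeps its hydrogen and C1 keeps the quaternary carbon. Counted from the separated molecules; in this class two molecules meet at the saddle point; all at B3LYP-D3(BJ)/def2-SVP, geometries and harmonic frequencies too, as ideal gases at 298.15 K and 1 atm each. The Gibbs free energy of activation is the electronic barrier plus the changes in zero-point energy and thermal enthalpy, plus the entropy term, which is minus the temperature times the change in entropy. 5.8 kcal/mol in electronic energy, 17.5 kcal/mol in free energy: a correction of +11.7 kcal/mol. Two molecules become one unit at the saddle point, so free motion turns into vibration: the entropy term alone comes to +11.4 kcal/mol. In the 35 reactions counted for this class the median correction is +11.8 kcal/mol, four in five from +10.7 kcal/mol to +12.3 kcal/mol; here it lies inside that range. Among these reactions a correction of +11.8 kcal/mol brought the electronic barrier to the one in free energy, within a margin of 1.1 kcal/mol, in at least four cases in five. Here: 5.8 kcal/mol plus 11.8 kcal/mol makes 17.6 kcal/mol, against 17.5 kcal/mol computed: 0.1 kcal/mol apart, inside the margin.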